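What does this fluorinated imidate turn into, and which bonds have to change on the way?

Let us read the groups at the reacting atoms straight from the drawing: `Fc1ccc([C@H:4]([CH:3]=[CH2:8])[O:6][C:9](C(F)(F)F)=[NH:1])cc1>>Fc1ccc(/[CH:4]=[CH:3]\[CH2:8][NH:1][C:9](C(F)(F)F)=[O:6])cc1`. C4 carries a hydrogen, a phenyl ring with fluorine in the para position, and O6, and it is a stereocentre as drawn. Next to it stands the vinyl group made of C3 and C8, with C8 as its methylene end. C9 carries a trifluoromethyl group, and it is bonded to O6 and to N1, which bears a hydrogen.

As drawn, from left to right, this step is a [3,3]-sigmatropic rearrangement of an allylic imidate to an amide (the Overman type).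

Take the left-hand molecule slowly, since everything begins there. It is an imidate, in which O6 bridges C4 and C9 and the double bond from C9 runs to N1. The right-hand molecule is a trifluoromethyl-bearing amide, and its nitrogen N1 is attached to a three-carbon chain that ends at the fluorinated ring.

Now compare the two sides bond by bond. The new bond on the product side is N1-C8, which joins the nitrogen to the former methylene end. The bond that is gone is O6-C4. At the carbonyl end, C9-O6 rises to a double bond and N1-C9 drops to a single bond. In the chain, C4-C3 rises to a double bond and C3-C8 drops to a single bond. As drawn, C4 is no longer a stereocentre in the product, and the fluorinated ring and C8 stand cis across the new double bond.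

Reaction energies are differences between the reactant and the product, each at its lowest located minimum; the geometries come from B3LYP-D3(BJ)/def2-SVP and stay the same at both levels; the comparison is of electronic energies in the gas phase.

The reaction energy of this step is -21.5 kcal/mol at B3LYP-D3(BJ)/def2-SVP, -17.1 kcal/mol at ωB97M-V/def2-TZVP: the reaction energy shifts by +4.4 kcal/mol.

In this class, with 279 steps counted, shifts run from +0.6 kcal/mol to +4.7 kcal/mol in eight cases of ten, with a median of +2.6 kcal/mol; among those counted, this step lies inside that span.

Given a further step of the class, the reaction energy at ωB97M-V/def2-TZVP is estimated as the one at B3LYP-D3(BJ)/def2-SVP plus 2.6 kcal/mol, with a margin of 2.1 kcal/mol, as far as that span reaches from the median; it is the shift's spread that the margin measures: how near either level comes to the true value is another matter.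

For this step the rule yields -21.5 kcal/mol plus 2.6 kcal/mol, that is -18.9 kcal/mol, where ωB97M-V/def2-TZVP gives -17.1 kcal/mol; the difference, 1.8 kcal/mol, is inside the margin.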